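`C[C:7](C)([CH2:3]CC#N)[N+:5](=[O:4])[O-:6]`

The bonds that have to be made and broken are H3-O6, made, and H3-C3 and C7-N5, broken, in the step `C[C:7](C)([CH2:3]CC#N)[N+:5](=[O:4])[O-:6]>>C[C:7](C)=[CH:3]CC#N.[N:5](=[O:4])[OH:6]`. The step drawn here, read from left to right, is a five-centre loss of nitrous acid from a nitroalkane. The reactant `C[C:7](C)([CH2:3]CC#N)[N+:5](=[O:4])[O-:6]` is a nitrile with a nitro group on its chain. C7 is a quaternary carbon: it bears two methyl groups, the nitro nitrogen N5 and the methylene carbon C3. C3 bears H3, a second hydrogen and a cyanomethyl group. N5 carries a formal positive charge and is joined to O4 by a double bond and to O6 by a single bond; O6 carries a formal negative charge. H3 is taken from C3 by O6, and N5 is parted from C7 with both its oxygens. C3 and C7 are neighbours, so each of the two carbons gives up one bond and C3-C7 rises to a double bond. The products are `C[C:7](C)=[CH:3]CC#N`, in which C7 bears its two methyl groups besides C3, and C3 one hydrogen and the cyanomethyl group, and `[O:4]=[N:5][OH:6]`, in which O6 bears the former H3 and neither formal charge remains. The two barriers are taken from the reactant at its lowest located minimum; one level serves throughout, B3LYP-D3(BJ)/def2-SVP in the gas phase, for geometries and harmonic frequencies too; in this class one molecule passes through the saddle point. The energy that vibrations keep at absolute zero, the zero-point energy, differs between starting point and saddle point: that difference is added to the electronic barrier. With zero-point energy the barrier of this step reads 36.5 kcal/mol, in electronic energy 41.9 kcal/mol: they differ by the correction, -5.4 kcal/mol. The median of the corrections over 94 counted steps of this class is -5.3 kcal/mol; between -5.5 kcal/mol and -4.9 kcal/mol lie four of five; the step told here lies inside that range. Take 5.3 kcal/mol off a further step's electronic barrier to estimate its barrier with zero-point energy; of the class's counted steps at least four in five lay within the margin, 0.4 kcal/mol. Here: 41.9 kcal/mol less 5.3 kcal/mol leaves 36.6 kcal/mol, against 36.5 kcal/mol computed: 0.1 kcal/mol apart, inside the margin.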